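`C[CH:6]=[C:4]=O.CC(C)(C)[CH:1]=[O:5]`

Two bonds have to be made here: C6-C1 forms between two carbon atoms, and C4-O5 forms between a carbon and an oxygen. Two others are reduced in the same step: C6-C4 drops to a single bond, and C1-O5 drops to a single bond. The labelled reaction is `C[CH:6]=[C:4]=O.CC(C)(C)[CH:1]=[O:5]>>CC(C)(C)[C@@H:1]1[C@@H:6](C)[C:4](=O)[O:5]1`. One reactant is methylketene, `C[CH:6]=[C:4]=O`. Its C6 carries a methyl group and one hydrogen and is doubly bonded to C4. C4 has no substituent of its own: its remaining double bond goes to a terminal oxygen, which stays out of the new bonds and remains on C4 throughout. The other reactant is pivalaldehyde, `CC(C)(C)[CH:1]=[O:5]`. Its C1 carries one hydrogen and a tert-butyl group and is doubly bonded to O5, and O5 has no other neighbour. The product, `CC(C)(C)[C@@H:1]1[C@@H:6](C)[C:4](=O)[O:5]1`, contains a four-membered ring of three carbon atoms and one oxygen atom, and this ring is a cyclic ester. Going round the ring, C1 is joined to C6, C6 to C4, C4 to O5, and O5 back to C1. C4 keeps its terminal oxygen outside the ring as a carbonyl group, which makes C4 the carbonyl carbon of the ester and O5 its ring oxygen. The methyl group ends up on C6, next to that carbonyl carbon. The tert-butyl group ends up on C1, next to the ring oxygen. Each of C6 and C1 keeps its one hydrogen and is a stereocentre in the product, drawn with one defined configuration, and the methyl and tert-butyl groups stand on adjacent ring atoms. For this reaction's class there is a card, counted over 31 reactions that we computed ourselves; as drawn, each is a [2+2] cycloaddition of a ketene with a carbonyl compound to a beta-lactone, and each has a path that joins its two ends; all of them pair a monosubstituted ketene with an aliphatic aldehyde, come from parent structures in which the group on the ketene's end carbon and the group on the aldehyde's carbonyl carbon are varied, and have 9 to 12 non-hydrogen atoms in all. Energies are electronic energies at ωB97M-V/def2-TZVP//B3LYP-D3(BJ)/def2-SVP in the gas phase; a barrier counts from the separated molecules. The card's median barrier is 17.9 kcal/mol, and eight of ten of its barriers lie between 11.7 kcal/mol and 23.1 kcal/mol. With each member left out in turn, the median of the others misses its barrier by 3.3 kcal/mol on the mean and comes within two kcal/mol for 48% of them. Left out in its turn, this reaction is given 17.8 kcal/mol. Its calculated barrier is 22.3 kcal/mol. This barrier lies inside the span in which eight of ten of the card's barriers lie. The estimate is 4.5 kcal/mol too low; this miss is larger than the card's mean error, 3.3 kcal/mol. At the saddle point, C6-C1: between 2.10 Å and 2.45 Å in eight of ten of the card's reactions, 2.33 Å by the card's estimate, 2.41 Å in the calculation; C4-O5: between 1.68 Å and 2.10 Å in eight of ten of the card's reactions, 1.83 Å by the card's estimate, 1.69 Å in the calculation. The saddle point is central, judged by how far the bond changes have come.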